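Groups first, as drawn: one carbon carries a hydroxyl group and two methyl groups, and the carbon next to it carries a hydroperoxy group, a methyl group and a hydrogen: `C[C:1](O)([CH3:4])[C@@H:9](C)[O:6]O>>C[C@@:1](O)([O:6]O)[CH:9](C)[CH3:4]`. The bonds that change in this step: a carbon-carbon bond forms, a carbon-oxygen bond forms, a carbon-carbon bond breaks and a carbon-oxygen bond breaks; the members of its class, steps that start from one molecule, drawn from two public data sets and recomputed here, share this pattern. Of a structure only the changing bonds, and which of them have an atom in common, decide on membership; 10 non-hydrogen atoms is the largest member's size. The reactant is a tertiary alcohol with a secondary hydroperoxide on the neighbouring carbon. In the labels, C1 is the alcohol carbon, and C4 is one of its two methyl carbons. C9 is its neighbour, a stereocentre as drawn, and O6 is the hydroperoxy oxygen bonded to C9; the second oxygen of that group ends in a hydrogen. The step exchanges two groups between C1 and C9: the methyl group of C4 and the hydroperoxy group of O6. C1-C4 breaks and C9-C4 forms. C9-O6 breaks and C1-O6 forms. At the saddle point C1, C4, C9 and O6 form a ring of four atoms. The product is new in two places. C1 bears the hydroperoxy group through O6, next to its hydroxyl group and its remaining methyl group, and it is the stereocentre as drawn. C9 bears C4, a second methyl group and its hydrogen: an isopropyl group on C1, with no stereocentre at C9. The two barriers told here count from the minimum at the reactant end of the path; in this class one molecule passes through the saddle point; all at B3LYP-D3(BJ)/def2-SVP, geometries and harmonic frequencies too, as an ideal gas at 298.15 K and 1 atm. Three terms lead from the electronic barrier to the free energy of activation: zero-point energy, thermal enthalpy, and minus the temperature times the entropy, each as a change. In electronic energy the barrier is 80.6 kcal/mol, in free energy 76.5 kcal/mol: this step's correction comes to -4.1 kcal/mol. One molecule keeps its translation and nearly all its rotation: the entropy term alone comes to -0.5 kcal/mol. Among 92 steps of this class the correction runs from -6.5 kcal/mol to -2.4 kcal/mol in four cases of five, with -4.9 kcal/mol as its median; the step told here lies inside that range. On a further step of the class take 4.9 kcal/mol off the electronic barrier and keep a margin of 2.5 kcal/mol: that held in at least four of five counted steps. The rule's answer for this step is 75.7 kcal/mol, the calculated barrier 76.5 kcal/mol; they part by 0.8 kcal/mol: inside the margin.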